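Both sides of the step hold the same atoms joined by the same bonds, and a single drawing serves for start and end: `[n:3]1([cH:7]nc2CCC[CH2:1][c:10]12)-[c:11]1[c:5]([N+:9]([O-])=[O:8])[cH:2]c2c(nc(c(n2)O)O)[cH:6]1`. A five-membered imidazole ring, fused to a saturated six-membered ring, is bonded through N3 to C11 on the benzo ring of a quinoxaline bearing two hydroxyl groups, and the moving part is the bond N3-C11. The step is the passage of two linked aromatic rings through a common plane. Next to the axis, C5 bears a nitro group, C6 bears a hydrogen, C10 belongs to a fused ring and C7 bears a hydrogen. Going through the plane brings C10 past C6 and C7 past C5. The source of both geometries and energies is the neural network potential OrbMol v2.

The forecaster reasoned that each side of the axis carried one bulky partner and one small one. The nitro group and the ring methylene could not both lie near the plane, so the forecaster took the start to sit well twisted, with the splayed substituents of the five-membered ring holding the angle short of a right angle. The flat form looked the kinder passage, for it paired large with small, yet two contacts still had to develop at once. The forecaster priced the methylene hydrogens against H6 like the contact in an ortho-methyl biaryl, then added the cost of turning the nitro group toward perpendicular, which gave up its conjugation with the ring. Some relief was credited to angle opening at C11 and N3, to a gentle bend out of plane and to an attraction between oxygen and H7, while little conjugation was thought to be gained between the rings.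

The potential stands in for ωB97M-V/def2-TZVPD. Energy comes first, then geometry. The scale is gas-phase electronic energy, from the starting form, except where stated. The passage crosses a saddle point 9.4 kcal/mol above the start in electronic energy, and the thermal correction gives a free energy barrier of 11.1 kcal/mol at 298 K (low modes after Grimme). The path started from a single starting conformer. On the barrier in electronic energy the forecaster gave 9.0 kcal/mol, which is 0.4 kcal/mol too low. The end minus the start is 0.2 kcal/mol in electronic energy, too little to call one the lower. In free energy at 298 K, the end minus the start is 0.7 kcal/mol.

The two ring planes are read next. The angle between the two ring planes reads 1° at the saddle, against about 70° in the first minimum and about 75° in the second minimum. The guess of 65° for the twist at the start was about 5° too narrow. At the saddle point the torsion C10-N3-C11-C5 comes to -178°. N3-C11 stands at 1.42 Å at the transition state, against 1.41 Å in the first minimum and 1.41 Å in the second minimum, and the angle C7-N3-C11 stays at 127° throughout. The two contacts from the forecast can now be read directly. At the transition state, where C10 meets C6, H1···H6 is down to 1.91 Å, and at the transition state, where C7 meets C5, H7···N9 is down to 2.19 Å. N9-C5 turns as well on the way. The passage with C10 facing C5 was not computed.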